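What sits at the reacting atoms? Take the step as drawn, `COc1ccccc1[N+:6]([BH3-:9])=[CH2:8]>>COc1ccccc1[N:6]([BH2:9])[CH3:8]`, and start at N6, which carries the benzene ring, B9 and C8. The ring carbon next to the one on N6 bears a methoxy group. As drawn, from left to right, this step is a hydride shift from boron to carbon in the Lewis adduct of a borane and an imine. The step starts from the Lewis adduct of the borane and the imine, and the B-N bond stays; the saddle point and the path are computed here for that adduct alone, in the gas phase. What is the reactant, atom by atom? You see a nitrogen with a formal plus charge, joined to C8 by a double bond, and a boron with a formal minus charge that carries three hydrogens, H9 among them. C8 is a methylene end. And the product? It is a neutral molecule in which N6 bears the ring, B9 and C8, and neither N6 nor B9 has a formal charge. C8 is a methyl group there, and B9 has two hydrogens. Which bonds change? H9-C8 forms and B9-H9 breaks, as H9 passes from B9 to C8. C8-N6 drops to a single bond. Every barrier here is an electronic energy at B3LYP-D3(BJ)/def2-SVP; barriers are heights above the reactant at its lowest located minimum; every structure stays as optimised in the gas phase; a solvent model changes the energy alone. In the gas phase this step's barrier is 27.0 kcal/mol; in a conductor-like polarizable continuum model of acetonitrile it is 30.3 kcal/mol; the shift with the change of medium is +3.3 kcal/mol. With 108 steps of this class counted, this change of medium moves the barrier by +2.7 kcal/mol in the median; +1.9 kcal/mol to +3.3 kcal/mol covers eight of ten steps; this step belongs to those counted and lies at the upper edge of that span. When a further step of the class is taken up, the estimate of the barrier in the conductor-like model of acetonitrile is the value in the gas phase plus 2.7 kcal/mol, the margin being 0.8 kcal/mol, the span's greatest distance from the median; the margin takes up the spread of the shift: how near a continuum model comes to a real solvent is another matter. On the present step 27.0 kcal/mol plus 2.7 kcal/mol comes out at 29.7 kcal/mol, and the calculation in the conductor-like model of acetonitrile has 30.3 kcal/mol, and that leaves 0.6 kcal/mol, inside the margin; with nothing added the gap would be 3.3 kcal/mol.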